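Look at `[H]/[N:8]=[C:7](\[NH:2]C)[CH:3](N)[C:5]#N` as it is drawn, and start with what hangs on the reacting atoms. C7 is the carbon in the middle of things: it carries the imine nitrogen N8 by a double bond, the methylamino nitrogen N2 by a single bond, and the saturated carbon C3. C3 in turn bears an amino group, one hydrogen and the cyano group, whose carbon is C5. N2 has a methyl group and a hydrogen of its own.

What has to happen? The products are `N[CH:3]=[C:7]=[NH:8]` and `C[NH:2][C:5]#N`. The cyano group leaves C3 and ends on N2, and the molecule falls into two parts. In labels: N2-C5 forms, C3-C5 breaks, N2-C7 breaks. You can also read from the drawings that C3-C7 rises to a double bond. The atoms N2, C7, C3 and C5 make a ring of four at the transition state, and N8 stands outside that ring.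

What would one say with only these drawings in hand? The forecaster reasoned that a four-membered ring would give poor orbital alignment at the migrating carbon. It thought that the nitrogen and the nitrile carbon should be a weak pair of partners, and that the trade of bonds would cost energy. From this the forecaster expected a high barrier, and it expected a late transition state with the cumulated product largely made. On the sequence, the forecaster argued that bond making at C5 and loss of the carbon-carbon bond should be coupled in one migration event. The forecaster thought that the amidine bond could only let go once N2 had its new partner. It therefore expected C3-C5 to change before N2-C7, and it pictured the path as running in two stages that would share one transition state.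

Now walk along the path. Two conventions come in here. On energies, barriers are counted from the minimum at the reactant end of the path; unless something else is named they are given in electronic energy, in the gas phase, at B3LYP-D3(BJ)/def2-SVP. On bonding, by bond order is meant the Wiberg bond order in the IAO basis, by charge the IAO charge.

Where do the three bonds of the ring stand at the start of the stretch? In the calculation, 1% into the stretch of the path in which the bonds change, the electronic energy at B3LYP-D3(BJ)/def2-SVP in the gas phase stands at 29.8 kcal/mol above the minimum at the reactant end of the path; N2-C5 is 2.16 Å long (bond order 0.08), C3-C5 is 1.51 Å long (1.00), N2-C7 is 1.39 Å long (1.10).

Next, keep your eye on the same three distances close to the top. There, 49% into that stretch the energy stands at 86.6 kcal/mol; N2-C5 is 1.48 Å long (bond order 0.85), C3-C5 is 2.07 Å long (0.40), N2-C7 is 1.58 Å long (0.76).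

And where exactly is the top? The computed path answers that the transition state comes at 52% of the stretch of the path in which the bonds change. On its position, the blind forecast that the transition state would be late does not hold: judged by how far the bond changes have come, the transition state is central.

Which of the two breaking bonds goes when? You can place each one on the path: C3-C5 is half changed at 44% of the stretch of the path in which the bonds change, and N2-C7 is half changed at 65% of that stretch. The sequence: the blind forecast that C3-C5 would change before N2-C7 along the path holds: along the path N2-C7 lags behind C3-C5. The new bond can be set beside the amidine bond as well: along the path N2-C7 lags behind N2-C5.

How many stages does the path have? The blind forecast that the path would run in two stages does not hold: the path runs in one stage.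

How high is the climb, then? The path's own level gives a barrier of 86.7 kcal/mol in electronic energy above the minimum at the reactant end of the path at B3LYP-D3(BJ)/def2-SVP in the gas phase. A single-point energy on the same geometry yields a barrier of 90.5 kcal/mol in electronic energy above the minimum at the reactant end of the path at ωB97M-V/def2-TZVP//B3LYP-D3(BJ)/def2-SVP in the gas phase. As for the height, the blind forecast of 50.0 kcal/mol for the barrier in electronic energy above the minimum at the reactant end of the path at B3LYP-D3(BJ)/def2-SVP in the gas phase lies 36.7 kcal/mol under the calculated value.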